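`c1ccc(-c2c[c:10]([O:4][CH2:9][CH:8]=[CH2:11])[cH:2][cH:6][cH:5]2)cc1`

Start with the ring carbon C10: it carries the ether oxygen O4, and O4 carries a three-carbon allyl chain, with C9 on the oxygen, then C8, then the terminal C11. Beside C10 sits C2, a ring carbon with one hydrogen on it, and beyond C2 come C6 and C5. A phenyl group hangs on the ring carbon bonded to C5, so you will find it on neither of the reacting ring atoms. Here is the reaction as drawn: `c1ccc(-c2c[c:10]([O:4][CH2:9][CH:8]=[CH2:11])[cH:2][cH:6][cH:5]2)cc1>>C1=C(c2ccccc2)[CH:5]=[CH:6][C@H:2]([CH2:11][CH:8]=[CH2:9])[C:10]1=[O:4]`. The step drawn here, read from left to right, is a Claisen-type [3,3]-sigmatropic rearrangement of an allyl vinyl or allyl aryl ether, sulfide or amine.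

What changes between the two drawings? C2-C11 forms and O4-C9 breaks. On the right C10-O4 is a double bond, and so is C9-C8, while C8-C11 has dropped to a single bond and C2 has become a tetrahedral carbon bearing the allyl group.

What should you expect from these structures alone? The forecaster reasoned that the ring gives up its benzene character in this step, and that this cost should raise the barrier. The forecaster expected a boat-shaped transition state to cost more than the chair alternative. The forecaster concluded that the transition state should shift toward the product side and lie late. The forecaster expected O4-C9 to lengthen and break ahead of C2-C11. It expected one continuous stage, with a single transition state and no intermediate.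

Now walk along the path. What follows is electronic energy at B3LYP-D3(BJ)/def2-SVP in the gas phase, with each barrier counted from the minimum at the reactant end of the path, wherever nothing else is named. The path computed for this step runs through the boat saddle point. By bond order is meant the Wiberg bond order in the IAO basis, by charge the IAO charge. Fix your eye on C2-C11 and O4-C9: once 51% of the stretch of the path in which the bonds change lies behind, the electronic energy at B3LYP-D3(BJ)/def2-SVP in the gas phase has come to 37.3 kcal/mol above the minimum at the reactant end of the path; C2-C11 measures 2.31 Å (bond order 0.30), O4-C9 measures 2.15 Å (0.30).

Where does the transition state lie? The transition state is reached at 55% of the stretch of the path in which the bonds change. The blind forecast that the transition state would be late does not hold: at the transition state the two forming and breaking bonds stand, on average, at 55% of their change in bond order; under 40% counts as early and over 60% as late, so it is central; the per cent of the stretch measures something else, the place on the way.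

How high is the climb? You get a barrier that comes to 44.4 kcal/mol in electronic energy above the minimum at the reactant end of the path at ωB97M-V/def2-TZVP//B3LYP-D3(BJ)/def2-SVP in the gas phase. Beside it stands a barrier that comes to 37.4 kcal/mol in electronic energy above the minimum at the reactant end of the path at B3LYP-D3(BJ)/def2-SVP in the gas phase. The blind forecast of 38.0 kcal/mol for the barrier in electronic energy above the minimum at the reactant end of the path at B3LYP-D3(BJ)/def2-SVP in the gas phase turned out 0.6 kcal/mol too high, which counts as a hit.

Do C2-C11 and O4-C9 change as one, or one after the other? O4-C9 is half changed at 37% of the stretch of the path in which the bonds change, and C2-C11 is half changed at 64% of that stretch. The blind forecast that O4-C9 would change before C2-C11 along the path holds: along the path O4-C9 changes before C2-C11.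

And the number of stages? The forecast that the path would run in one stage holds: the path has a single stage.

Look again at C2-C11 and O4-C9: once 98% of the stretch of the path in which the bonds change lies behind, the electronic energy at B3LYP-D3(BJ)/def2-SVP in the gas phase has come to 23.0 kcal/mol above the minimum at the reactant end of the path; C2-C11 measures 1.68 Å (bond order 0.86), O4-C9 measures 2.54 Å (0.03). The path goes on beyond the point at 98% of that stretch: the energy there is still 12.1 kcal/mol above the minimum at the product end of the path. The calculation gives a 10.9 kcal/mol reaction energy in electronic energy between the minima at the two ends of the path at B3LYP-D3(BJ)/def2-SVP in the gas phase.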